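In `CO[C:1]1=[CH:8][C@@H:2](C[Si](C)(C)C)[C:3]1=O>>CO[C:1](/[CH:8]=[CH:2]/C[Si](C)(C)C)=[C:3]=O`, C3-C2 has to break, while C3-C1, C8-C2 and C1-C8 have to change their order. The step drawn here, read from left to right, is an electrocyclic ring opening of a cyclobutenone to a vinylketene. The reactant `CO[C:1]1=[CH:8][C@@H:2](C[Si](C)(C)C)[C:3]1=O` is a four-membered carbocycle whose ring runs from C1 through C8, C2 and C3 back to C1. Its one carbon-carbon double bond joins C1 and C8. C1 carries a methoxy group through oxygen and is bonded on its other side to the carbonyl carbon C3. C8 bears one hydrogen. C2 is the saturated ring carbon and the one stereocentre of the molecule: it bears one hydrogen and a trimethylsilylmethyl group, with the methylene carbon attached to C2 and the silicon, carrying its three methyl groups, one atom further out. C3 bears the carbonyl oxygen and has C1 and C2 as its two carbon neighbours. The methoxy group, the carbonyl oxygen and the silyl group stand outside the list of changing bonds. C3-C2 breaks, and the ring is open between the carbonyl carbon and the stereocentre. C3-C1 rises to a double bond, C8-C2 rises to a double bond, and C1-C8 drops to a single bond. No bond forms between atoms that were apart in the reactant. The product `CO[C:1](=[C:3]=O)/[CH:8]=[CH:2]/C[Si](C)(C)C` is an open chain with two new double bonds: C3 now bears its oxygen and C1 in a cumulated carbon-carbon-oxygen unit, and C2 is now an alkene carbon, drawn trans across C8-C2, and no longer a stereocentre. Counted from the reactant at its lowest located minimum: electronic energies, gas phase, geometries from B3LYP-D3(BJ)/def2-SVP throughout. The barrier of this step: 27.7 kcal/mol at B3LYP/def2-SVP; 27.1 kcal/mol at B3LYP-D3(BJ)/def2-SVP; the move, -0.6 kcal/mol. In its class, 578 steps computed alike, the same change comes to -0.5 kcal/mol in the median and to between -1.3 kcal/mol and +0.1 kcal/mol in eight of ten: this step lies inside that span. The class's median move, -0.5 kcal/mol, is small: what counts on a next step of this class computed alike is the allowance: the barrier at B3LYP/def2-SVP with the median added came within 0.8 kcal/mol of the barrier at B3LYP-D3(BJ)/def2-SVP in eight of ten or more of these steps. Held against this step: the sum, 27.2 kcal/mol, lies 0.1 kcal/mol from the barrier at B3LYP-D3(BJ)/def2-SVP, 27.1 kcal/mol: inside the allowance.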